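How much does the barrier of this step depend on the level of theory?

Let's start with the drawing, before any energy comes in: `[cH:4]1[cH:8][n:11][n:7][cH:2][n:3]1.COB(OC)[CH:10]=[CH2:6]>>COB(OC)[C@@H:10]1[C@H:2]2[N:7]=[N:11][C@H:8]([CH:4]=[N:3]2)[CH2:6]1`. As drawn, from left to right, this step is a Diels-Alder reaction of an azine with an alkene or allene. The ring of `[cH:4]1[cH:8][n:11][n:7][cH:2][n:3]1` has six atoms, and C2 and C8 stand opposite each other in it. C8 carries one hydrogen and has N11 and C4 as neighbours. C2 also carries one hydrogen, and its neighbours are N7 and N3. In `[CH2:6]=[CH:10]B(OC)OC`, C10 carries the boron atom with its two methoxy groups, and C6 is the methylene end.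

Two bonds form: C8-C6 and C2-C10. The two alkene carbons end up as a bridge across the ring, and the boron group stands on that bridge, next to C2. In the drawn product, C6-C10 drops to a single bond, while N11-N7 rises to a double bond and C4-N3 rises to a double bond.

That leaves some open questions. How high is the saddle point on the way to this product? What reaction energy goes with it? And how far do these numbers differ from one level to another?

The saddle point and the minima on both sides were optimised at B3LYP-D3(BJ)/def2-SVP, and each of the other levels is a single point on those geometries. The setting, unless another is named: electronic energy, B3LYP-D3(BJ)/def2-SVP, the gas phase, with a barrier measured from the separated molecules. For the saddle point, the calculation gives an 11.2 kcal/mol barrier in electronic energy above the separated molecules at B3LYP-D3(BJ)/def2-SVP in the gas phase. Between the two ends of the step lies a -16.3 kcal/mol reaction energy in electronic energy between the separate, relaxed molecules of the two sides at B3LYP-D3(BJ)/def2-SVP in the gas phase.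

Now we can take the other levels one by one, beginning with M06-2X/6-31G(d). Here the saddle point comes out with an 11.2 kcal/mol barrier in electronic energy above the separated molecules at M06-2X/6-31G(d)//B3LYP-D3(BJ)/def2-SVP in the gas phase. The step itself has a -22.3 kcal/mol reaction energy in electronic energy between the separate, relaxed molecules of the two sides at M06-2X/6-31G(d)//B3LYP-D3(BJ)/def2-SVP in the gas phase. Going from B3LYP-D3(BJ)/def2-SVP to M06-2X/6-31G(d)//B3LYP-D3(BJ)/def2-SVP, in electronic energy in the gas phase, moves the barrier, counted from the separated molecules, by 0.0 kcal/mol: the two values count as about the same.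

Next comes ωB97M-V/def2-TZVP, which has a 15.2 kcal/mol barrier in electronic energy above the separated molecules at ωB97M-V/def2-TZVP//B3LYP-D3(BJ)/def2-SVP in the gas phase. On those geometries, the two ends of the step are separated by a -19.4 kcal/mol reaction energy in electronic energy between the separate, relaxed molecules of the two sides at ωB97M-V/def2-TZVP//B3LYP-D3(BJ)/def2-SVP in the gas phase. Going from B3LYP-D3(BJ)/def2-SVP to ωB97M-V/def2-TZVP//B3LYP-D3(BJ)/def2-SVP, in electronic energy in the gas phase, raises the barrier, counted from the separated molecules, by 4.0 kcal/mol.

The remaining two levels use one functional with two basis sets. Take ωB97X-D/6-311+G(d,p), which brings a 15.7 kcal/mol barrier in electronic energy above the separated molecules at ωB97X-D/6-311+G(d,p)//B3LYP-D3(BJ)/def2-SVP in the gas phase. Its value for the step is a -19.4 kcal/mol reaction energy in electronic energy between the separate, relaxed molecules of the two sides at ωB97X-D/6-311+G(d,p)//B3LYP-D3(BJ)/def2-SVP in the gas phase. Going from B3LYP-D3(BJ)/def2-SVP to ωB97X-D/6-311+G(d,p)//B3LYP-D3(BJ)/def2-SVP, in electronic energy in the gas phase, raises the barrier, counted from the separated molecules, by 4.5 kcal/mol.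

With ωB97X-D/def2-TZVP, the saddle point has a 17.7 kcal/mol barrier in electronic energy above the separated molecules at ωB97X-D/def2-TZVP//B3LYP-D3(BJ)/def2-SVP in the gas phase. The two ends of the step are separated by a -17.1 kcal/mol reaction energy in electronic energy between the separate, relaxed molecules of the two sides at ωB97X-D/def2-TZVP//B3LYP-D3(BJ)/def2-SVP in the gas phase. Going from B3LYP-D3(BJ)/def2-SVP to ωB97X-D/def2-TZVP//B3LYP-D3(BJ)/def2-SVP, in electronic energy in the gas phase, raises the barrier, counted from the separated molecules, by 6.5 kcal/mol.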